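`C[N:7]=[N+:3]=[N-:5].COC[C:1](C(=O)OC)=[CH2:9]`

Start with what hangs on the alkene. All the substitution sits at one carbon: C1 bears the ester group and a methoxymethyl group, and C9 at the other end is a plain methylene end. The azide partner is a chain of three nitrogens. N7 bears the methyl group, N3 stands in the middle of the chain, and N5 is the open terminal nitrogen with nothing else on it. As drawn, N3 has a formal plus charge and N5 a formal minus charge.

On the page the reaction is `C[N:7]=[N+:3]=[N-:5].COC[C:1](C(=O)OC)=[CH2:9]>>COC[C@:1]1(C(=O)OC)[N:5]=[N:3][N:7](C)[CH2:9]1`.

Read the product around its ring. N7, with its methyl group, ends up bonded to the methylene carbon C9, and the terminal N5 ends up bonded to C1, the carbon with the two groups. Both ends of the azide have found a carbon of the alkene, so a five-membered ring closes, made of three nitrogens and two carbons. It runs C1, N5, N3, N7, C9 and back to C1. N3 and N5 are drawn with a double bond on both sides of the arrow, and in the product that double bond lies inside the ring. N7 now holds three single bonds: to N3, to C9 and to its methyl group. C1 carries four different groups in the product: the ester group, the methoxymethyl group, N5 and C9. The product is drawn with no formal charges at all. At the saddle point the reacting atoms form a ring of five atoms, and the ester carbonyl group there is s-cis to the reacting C1-C9 double bond.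

How high is the barrier to this ring closure?

No structure was relaxed in a solvent: each number there rests on single points at the gas-phase geometries and is set against the gas phase; energies are electronic, at B3LYP-D3(BJ)/def2-SVP, the barrier counted from the complex of the two partners; 0.5 kcal/mol or less counts as about the same.

For this addition of the azide to the alkene, the calculation gives a barrier of 17.4 kcal/mol in the gas phase.

For acetonitrile, the conductor-like model lowers the barrier by 1.2 kcal/mol; SMD lowers it by 1.6 kcal/mol.

For toluene, the conductor-like model lowers the barrier by 0.6 kcal/mol; SMD lowers it by 1.3 kcal/mol.

Acetonitrile leaves the barrier 0.6 kcal/mol below where toluene leaves it, both in the conductor-like model.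

Charges are IAO charges.

The labelled atoms are N7, N3 and N5 of the azide and C1 and C9 of the alkene: N7-C9 and N5-C1 form, and N7-N3 and C9-C1 each drop to a single bond.

Signs aside, the labelled atoms bear 0.29 e less charge at the transition state than at the reactant end of the path.

Of every 100 steps computed alike whose labelled atoms bear over 0.10 e less charge, signs aside, at the transition state, acetonitrile in the conductor-like model lowers the barrier in 31, leaves it about the same in 36 and raises it in 33: this step is one of the 31 with the lower barrier; in SMD acetonitrile lowers this step's barrier.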